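`Cl[C:9]1=[CH:4]CC[CH:7]=[CH:6]1.CCOC(=O)[C:1]#[C:3]C(F)(F)F`

Two new bonds have to be made, C4-C3 and C7-C1, in `Cl[C:9]1=[CH:4]CC[CH:7]=[CH:6]1.CCOC(=O)[C:1]#[C:3]C(F)(F)F>>CCOC(=O)[C:1]1=[C:3](C(F)(F)F)[C@H:4]2CC[C@@H:7]1[CH:6]=[C:9]2Cl`. The cyclic partner `Cl[C:9]1=[CH:4]CC[CH:7]=[CH:6]1` offers the four carbons C4, C9, C6 and C7 in a row, with double bonds at C4-C9 and C6-C7 and a chlorine on C9; two methylene groups link C4 and C7 to close its ring. The partner `CCOC(=O)[C:1]#[C:3]C(F)(F)F` carries an ester group on C1 and a trifluoromethyl group on C3, and these two carbons are joined by the triple bond C3-C1. As drawn, C4 bonds to the carbon with the trifluoromethyl group, and C7 bonds to the carbon with the ester group. C4-C9 drops to a single bond, C6-C7 drops to a single bond, C9-C6 rises to a double bond, and C3-C1 becomes a double bond. The atoms C1, C3, C4, C9, C6 and C7 make up a new six-membered ring in the product `CCOC(=O)[C:1]1=[C:3](C(F)(F)F)[C@H:4]2CC[C@@H:7]1[CH:6]=[C:9]2Cl`, and the chlorine stays on C9. As drawn, from left to right, this step is a Diels-Alder reaction with an alkyne as the dienophile. Turning an acyl group about its bond to the alkyne carbon can give more than one saddle point, and only one of them is given here, so its barrier is not shown to be the lowest; in a check of twelve reactions of ester and ketone alkynes (b3lyp-d3bj with def2-svp, three starts each, one group turned) two or three were found, the next about as high as the lowest on ten.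

The saddle point and the minima on both sides were optimised at B3LYP-D3(BJ)/def2-SVP, and at the saddle point the reacting atoms form a ring of six atoms. The energies at ωB97X-D/6-311+G(d,p) and ωB97X-D/def2-TZVP are single points on those optimised structures. How far does the barrier differ from level to level, and how high does it stand at each one? Unless something else is named, an energy here is an electronic energy at B3LYP-D3(BJ)/def2-SVP in the gas phase and a barrier is counted from the separated molecules.

The shifts come first, for each single-point level in turn. In the calculation, set against B3LYP-D3(BJ)/def2-SVP, ωB97X-D/6-311+G(d,p)//B3LYP-D3(BJ)/def2-SVP raises the barrier, counted from the separated molecules, by 7.5 kcal/mol; both barriers are in electronic energy in the gas phase. For the remaining level, set against B3LYP-D3(BJ)/def2-SVP, ωB97X-D/def2-TZVP//B3LYP-D3(BJ)/def2-SVP raises the barrier, counted from the separated molecules, by 9.8 kcal/mol; both barriers are in electronic energy in the gas phase. What are the barriers themselves, taken in the same order with the level of the optimisation in front? Across the three levels, the barrier in electronic energy above the separated molecules in the gas phase, always with the saddle point and the minima on both sides as optimised at B3LYP-D3(BJ)/def2-SVP, comes to 4.4 kcal/mol at B3LYP-D3(BJ)/def2-SVP, 11.9 kcal/mol at ωB97X-D/6-311+G(d,p) and 14.2 kcal/mol at ωB97X-D/def2-TZVP.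

The other end of the path remains: what separates the product from the two reactants at each level? The calculation gives a reaction energy of -64.1 kcal/mol between the separate, relaxed molecules of the two sides, in electronic energy at B3LYP-D3(BJ)/def2-SVP in the gas phase. Next comes a reaction energy of -63.2 kcal/mol between the separate, relaxed molecules of the two sides, in electronic energy at ωB97X-D/6-311+G(d,p)//B3LYP-D3(BJ)/def2-SVP in the gas phase. The remaining single-point level yields a reaction energy of -60.0 kcal/mol between the separate, relaxed molecules of the two sides, in electronic energy at ωB97X-D/def2-TZVP//B3LYP-D3(BJ)/def2-SVP in the gas phase.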